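Two bonds have to be made in `C=CC[N:7]=[N+:8]=[N-:4].COC(OC)[C:3]#[CH:2]>>C=CC[n:7]1[n:8][n:4][c:3](C(OC)OC)[cH:2]1`: N7-C2 and N4-C3. N7 is the azide nitrogen that carries the chain with the terminal alkene, C2 is the alkyne carbon that bears hydrogen, and C3 is the alkyne carbon joined to the carbon with two methoxy groups. No bond is drawn as broken outright. The product holds a ring of five atoms, N7, N8, N4, C3 and C2, and the alkene chain on N7 stays as it was. The step drawn here, read from left to right, is a 1,3-dipolar cycloaddition of an azide to an alkyne.

The saddle point of this step and the minima on both sides were optimised at B3LYP-D3(BJ)/def2-SVP. At the saddle point the reacting atoms form a ring of five atoms. Every other level in this discussion is a single point on those geometries. How high is the barrier at each level? How far does the number differ from one level to another, and what becomes of the reaction energy? The level is B3LYP-D3(BJ)/def2-SVP in the gas phase, the energies are given in electronic energy and a barrier is counted from the separated molecules, unless something else is named.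

The shifts come before the barriers themselves, beginning with the two levels that exchange only the basis set. For the first of them, going from B3LYP-D3(BJ)/def2-SVP to B3LYP-D3(BJ)/6-31G(d)//B3LYP-D3(BJ)/def2-SVP, in electronic energy in the gas phase, moves the barrier, counted from the separated molecules, by 0.5 kcal/mol: the two values count as about the same. For the second, going from B3LYP-D3(BJ)/def2-SVP to B3LYP-D3(BJ)/def2-TZVP//B3LYP-D3(BJ)/def2-SVP, in electronic energy in the gas phase, raises the barrier, counted from the separated molecules, by 4.7 kcal/mol.

Three levels remain, each with another functional in its name. For the first of these, going from B3LYP-D3(BJ)/def2-SVP to M06-2X/def2-TZVP//B3LYP-D3(BJ)/def2-SVP, in electronic energy in the gas phase, raises the barrier, counted from the separated molecules, by 8.3 kcal/mol. The last two share one functional and differ in basis set. With the first of that pair, going from B3LYP-D3(BJ)/def2-SVP to ωB97X-D/6-311+G(d,p)//B3LYP-D3(BJ)/def2-SVP, in electronic energy in the gas phase, raises the barrier, counted from the separated molecules, by 6.3 kcal/mol. With the second, going from B3LYP-D3(BJ)/def2-SVP to ωB97X-D/def2-TZVP//B3LYP-D3(BJ)/def2-SVP, in electronic energy in the gas phase, raises the barrier, counted from the separated molecules, by 8.6 kcal/mol.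

The barriers themselves now enter, in the same order of levels, with the geometry's own level at the head. On the geometries optimised at B3LYP-D3(BJ)/def2-SVP, the saddle point's and those of the minima on both sides, the barrier in electronic energy above the separated molecules in the gas phase comes to 12.0 kcal/mol at B3LYP-D3(BJ)/def2-SVP, 11.5 kcal/mol at B3LYP-D3(BJ)/6-31G(d), 16.7 kcal/mol at B3LYP-D3(BJ)/def2-TZVP, 20.3 kcal/mol at M06-2X/def2-TZVP, 18.3 kcal/mol at ωB97X-D/6-311+G(d,p) and 20.6 kcal/mol at ωB97X-D/def2-TZVP.

What does the calculation give for the whole step, from the two reactants to the product? At the head stands a reaction energy of -78.8 kcal/mol at B3LYP-D3(BJ)/def2-SVP in the gas phase, in electronic energy, between the separate, relaxed molecules of the two sides. Next in the same order come a reaction energy of -79.1 kcal/mol at B3LYP-D3(BJ)/6-31G(d)//B3LYP-D3(BJ)/def2-SVP in the gas phase, in electronic energy, between the separate, relaxed molecules of the two sides and a reaction energy of -70.0 kcal/mol at B3LYP-D3(BJ)/def2-TZVP//B3LYP-D3(BJ)/def2-SVP in the gas phase, in electronic energy, between the separate, relaxed molecules of the two sides. Behind them stands a reaction energy of -75.3 kcal/mol at M06-2X/def2-TZVP//B3LYP-D3(BJ)/def2-SVP in the gas phase, in electronic energy, between the separate, relaxed molecules of the two sides. Last come a reaction energy of -79.4 kcal/mol at ωB97X-D/6-311+G(d,p)//B3LYP-D3(BJ)/def2-SVP in the gas phase, in electronic energy, between the separate, relaxed molecules of the two sides and a reaction energy of -77.2 kcal/mol at ωB97X-D/def2-TZVP//B3LYP-D3(BJ)/def2-SVP in the gas phase, in electronic energy, between the separate, relaxed molecules of the two sides.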